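A: Two starting structures: `C[C:3]1([OH:2])CO[CH2:12]1` and `C1N[C@:9]1([CH3:4])[CH2:6][C:8]#[N:11]`. These are the reactants of the first reaction and of the second reaction.
B: Take the first molecule. What is it, and what does it bear?
A: It is a four-membered ring with one oxygen in it, an oxetane. C3 is the ring carbon opposite that oxygen. It bears a methyl group and a hydroxyl group, oxygen O2 with hydrogen H2. C12 is a ring methylene, joined to C3 on one side and to the ring oxygen on the other. The second ring methylene takes no part and goes unlabelled.
B: And where does it end?
A: At `C[C:3](CO[CH3:12])=[O:2]`. C3-C12 breaks, and with that the ring is open. O2-H2 breaks and C12-H2 forms. C3-O2 rises to a double bond. What was a tertiary alcohol on a ring is now an open-chain ketone. C12, with the former H2 on it, has become the methyl group of a methyl ether.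
B: H2 leaves O2 and lands on C12, the very carbon that C3 lets go. Which atoms close the ring at the saddle point?
A: C3, O2, H2 and C12: the reacting atoms form a ring of four atoms.
B: Now the second molecule.
A: Here the ring is three-membered and holds one nitrogen, an aziridine. C9 is the ring carbon that bears both side groups. One is the methyl group C4, and H4 is one of its hydrogens. The other is a cyanomethyl group: the methylene C6, then the cyano carbon C8 and the nitrogen N11.
B: What changes?
A: The product side shows two molecules, `C1N[C:9]1=[CH2:4]` and `[NH:11]=[C:8]=[CH2:6]`. C4-H4 breaks and N11-H4 forms. C9-C6 breaks, which sets the cyanomethyl part free. C4-C9 rises to a double bond, and C6-C8 rises to a double bond. The triple bond of the cyano group is drawn as a double bond in the product.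
B: What is there at the end that was not there at the start?
A: The aziridine ring is still whole, and C4 is now a methylene end joined to C9 by a double bond outside the ring. The other fragment is a ketenimine: C8 stands between two double bonds, and N11 carries the former H4.
B: And the ring at this saddle point?
A: H4, C4, C9, C6, C8 and N11: the reacting atoms form a ring of six atoms.
B: Side by side, then. Where are the two alike, read off the drawings?
A: Each starts from a small saturated ring with one heteroatom, and in each the busy carbon is a ring carbon with a methyl group and no hydrogen of its own. In each a carbon-carbon single bond at that carbon is cut, a hydrogen crosses to the departing part, and a new double bond appears at the carbon left behind.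
B: And where are they unlike?
A: In the first reaction the cut bond belongs to the ring, and the ring opens. In the second reaction the cut bond lies outside the ring, and the ring stays. The hydrogen goes from oxygen to carbon in the one, from carbon to nitrogen in the other. The new double bond is a carbonyl group in the one, an alkene in the other. The rings of reacting atoms have four and six members. There is much else besides.
B: In terms of molecules counted in and out?
A: On that count, the second reaction turns one molecule into two, the first reaction one into one; in both a hydrogen is among the atoms whose bonds form or break.
B: How high is each barrier, and from where is it counted?
A: Each barrier is counted from the minimum at the reactant end of the path; all stand at ωB97M-V/def2-TZVP on geometries from B3LYP-D3(BJ)/def2-SVP in the gas phase. The frequencies at B3LYP-D3(BJ)/def2-SVP give the zero-point and thermal terms; the temperature is 298.15 K. The first reaction's barrier in kcal/mol: electronic energy 78.8; with zero-point energy 74.2; enthalpy 74.3; free energy (harmonic, 1 atm) 74.2; free energy (low modes after Grimme, 1 M) 74.2. For the second reaction, in kcal/mol: 82.5 in electronic energy, 76.9 with zero-point energy, 76.9 as an enthalpy, 77.2 as a free energy (harmonic, 1 atm), 77.1 as a free energy (low modes after Grimme, 1 M).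
B: What does the zero-point energy do to each?
A: In the calculation, adding zero-point energy moves the second reaction's barrier by -5.6 kcal/mol and the first reaction's by -4.6 kcal/mol: the second reaction's step is the lower by 1.0 kcal/mol.
B: And the step from enthalpy to free energy?
A: From enthalpy to free energy (harmonic, 1 atm) the first reaction's barrier shifts by -0.1 kcal/mol and the second's by +0.3 kcal/mol: the two steps are about the same.
B: Where do the two zero-point steps stand among other computed reactions of their own kinds?
A: -4.6 kcal/mol is the first reaction's zero-point step; the 5,363 computed reactions in which one molecule stays one have a median of -2.2 kcal/mol, with the first tenth at -3.9 kcal/mol and the last at -0.9 kcal/mol: it lies below the first. -5.6 kcal/mol is the second reaction's zero-point step; the 1,588 computed reactions in which one molecule ends as more have a median of -4.2 kcal/mol, with the first tenth at -6.1 kcal/mol and the last at -2.3 kcal/mol: it lies between the two tenths.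
B: The fifth kind of energy also changes the standard state. What does that do here?
A: A move of the standard state from 1 atm to 1 M changes neither free-energy barrier: one species goes in and one saddle point comes out in each reaction.
B: How does the gap between the two barriers come through, from electronic energy to free energy?
A: Counted as the first reaction's barrier less the second's, the gap is -3.7 kcal/mol in electronic energy and -2.9 kcal/mol in free energy (low modes after Grimme, 1 M): it has moved by less than 1.0 kcal/mol.
B: Among pairs of this kind, which partner has the lower zero-point step?
A: As in 73 of 100 pairs of this kind, the reaction whose molecule ends as more has the lower zero-point step.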